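The question is how high the barrier of this step stands and how long the two changing bonds are at the transition state: `s1nc(nc1[C@@H]1C[C@H]2C[N:2]1CC2)-c1cn(C)c2ccccc21.C[CH2:3][Br:5]>>Cn1cc(-c2nsc([C@@H]3C[C@@H]4CC[N@@+:2]3([CH2:3]C)C4)n2)c2ccccc21.[Br-:5]`.

The forecaster saw the structures, the bonds that change and the setting of the calculation, and it saw none of the calculation's numbers. The drawing shows N2 as a ring nitrogen bonded to three carbons, and C3 as the methylene carbon of the bromoethane, bonded to a methyl group and to Br5. On the left both partners are neutral. On the right N2 carries a positive charge and Br5 stands alone as the bromide anion. The drawing shows a substitution of halide by a tertiary amine.

The forecaster reasoned that only the attraction within the developing ion pair would stabilise the separating charges. It reasoned that the barrier would be high for that reason, even with a good leaving group. The forecaster expected the tied-back ring system to leave the lone pair on N2 exposed, and it expected this to help the attack. The thiadiazole ring on the neighbouring carbon should withdraw electron density from N2. The forecaster judged that the methyl group on C3 would add a cost, and that the large indole and thiadiazole system could absorb some of the growing positive charge. For the transition state, the forecaster reasoned that substantial ionic character would have to build up before the bromide could be released. It expected C3-Br5 to be considerably stretched, and it expected N2-C3 to be fairly short.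

Turning to the calculation, gas-phase electronic energy is meant, counted from the complex of both partners, unless said otherwise. The origin of both geometries and energies is OrbMol v2, which is a neural network potential.

This step carries a 29.9 kcal/mol barrier. The blind forecast of 26.0 kcal/mol for the barrier lies 3.9 kcal/mol under the calculated value. The barrier comes from a single starting conformer.

Around C3 the optimised structure has an angle N2-C3-Br5 of 161° in the transition state. For the two bonds themselves, GFN2-xTB provided charges and Wiberg bond orders. They appear as N2-C3 with a bond order of 0.36 at the transition state and C3-Br5 with a bond order of 0.53.

The distances come next, and the bond to nitrogen is the one to take up now. The computation gives N2-C3 at 1.50 Å at the end of the path and N2-C3 at 1.97 Å in the transition structure. The guess of 2.05 Å for N2-C3 is 0.08 Å longer than the calculated value.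

The bond to bromine shows a C3-Br5 separation of 1.95 Å at the path's start and C3-Br5 at 2.52 Å in the transition structure. On this distance, the guess of 2.52 Å for C3-Br5 is exactly the calculated value. The potential was built to copy ωB97M-V/def2-TZVPD.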